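Given `C1CC1[NH2+:4][BH3-:3].C[C:6](c1ncco1)=[O:5]>>C1CC1[NH:4][BH2:3].C[C@@H:6](c1ncco1)[OH:5]`, the forecaster thought of two matched transfers, a hydride going from boron to the carbonyl carbon and a proton going from nitrogen to the carbonyl oxygen. As drawn, from left to right, this step is a transfer of two hydrogens from an amine borane to a carbonyl group. Partner A is `[BH3-:3][NH2+:4]C1CC1`, which bears B3, N4, H4 and H3, and partner B is `C[C:6](=[O:5])c1ncco1`, which bears O5 and C6. In the drawing, N4 carries a formal plus charge and the cyclopropyl ring, B3 carries a formal minus charge, and C6 carries a methyl group and an oxazole ring beside its double bond to O5. H4-N4 and B3-H3 break; H4-O5 and H3-C6 form.

What gives each hydrogen its character? The forecaster reasoned that H3 would be hydridic because of the formal negative charge on boron, and that H4 would be acidic because of the formal positive charge on nitrogen. It reasoned that a carbonyl polarised toward oxygen would suit both transfers. What would that mean for the barrier? The forecaster argued that the oxazole ring would make C6 more electrophilic and should bring the barrier down from that of a simple dialkyl ketone. It assumed that the cyclopropyl group would slightly raise the acidity of the nitrogen hydrogens. From these points the forecaster inferred a value for the barrier above the complex.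

How should the saddle point look? The forecaster expected the hydride to move first and furthest, with the proton lagging. It pictured the forming H3-C6 bond as short of its final length but substantially formed. It pictured the H4-N4 bond as only slightly stretched from its resting value. With a clearly exothermic step and a proton transfer hardly begun, the transition state should lie on the early side of the path.

What has to be known first is the height of the climb. What follows is electronic energy at M06-2X/def2-TZVP on geometries from B3LYP-D3(BJ)/def2-SVP in the gas phase, with each barrier counted from the complex of the two partners, wherever nothing else is named. Keeping the structures of the saddle point and of the minima on both sides as B3LYP-D3(BJ)/def2-SVP gave them, the barrier in electronic energy above the complex of the two partners in the gas phase is 13.5 kcal/mol at B3LYP-D3(BJ)/def2-SVP, 10.3 kcal/mol at PBE0-D3(BJ)/def2-SVP, 11.6 kcal/mol at PBE0-D3(BJ)/def2-TZVP, 16.8 kcal/mol at ωB97X-D/def2-TZVP and 15.2 kcal/mol at M06-2X/def2-TZVP. The blind forecast of 22.0 kcal/mol for the barrier in electronic energy above the complex of the two partners at M06-2X/def2-TZVP//B3LYP-D3(BJ)/def2-SVP in the gas phase lies 6.8 kcal/mol over the calculated value. And the step as a whole? Here the calculation yields a -18.7 kcal/mol reaction energy at M06-2X/def2-TZVP//B3LYP-D3(BJ)/def2-SVP in the gas phase, in electronic energy, between the minima at the two ends of the path.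

What does the climb cost each partner? The electronic distortion energy of partner A at B3LYP-D3(BJ)/def2-SVP in the gas phase, 24.0 kcal/mol, is larger than that of partner B, 18.5 kcal/mol. Set against these stands an electronic interaction energy of -42.5 kcal/mol between the two distorted partners at the transition state at B3LYP-D3(BJ)/def2-SVP in the gas phase. Which pair of frontier orbitals lies closer in energy? The gap from the HOMO of partner A to the LUMO of partner B at B3LYP-D3(BJ)/def2-SVP, 5.3 eV, is smaller than the gap from the HOMO of partner B to the LUMO of partner A at B3LYP-D3(BJ)/def2-SVP, 7.9 eV.

Now the saddle point itself, and the hydrogen arriving at carbon: the calculation has an H3-C6 distance of 1.11 Å at the product end of the path and an H3-C6 distance of 1.38 Å at the transition state. The forecast of 1.45 Å for H3-C6 is 0.07 Å longer than the calculated value and counts as a hit. On the nitrogen side, the computed structures have an H4-N4 distance of 1.03 Å at the reactant end of the path and an H4-N4 distance of 1.16 Å at the transition state. The forecast of 1.09 Å for H4-N4 is 0.07 Å shorter than the calculated value and counts as a hit. What of the remaining two bonds? At boron the optimised structures have a B3-H3 distance of 1.22 Å at the reactant end of the path and a B3-H3 distance of 1.39 Å at the transition state, and at oxygen the saddle point holds an H4-O5 distance of 1.33 Å.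

Lengths say where the atoms stand; how far has each bond come, and where has the charge gone? A second measure is needed: the charges are IAO charges and the bond orders are of Wiberg's kind, in the IAO basis, at B3LYP-D3(BJ)/def2-SVP. Partner A has given up 0.28 e of charge at the transition state, and partner B has taken up 0.28 e of charge at the transition state. On B3 the calculation shows a charge of -0.35 e on B3 at the reactant end of the path and a charge of -0.16 e on B3 at the transition state. On O5 it shows a charge of -0.41 e on O5 at the reactant end of the path and a charge of -0.54 e on O5 at the transition state.

And the bonds at the saddle point? The bond order of H4-O5 at the transition state, 0.32, is smaller than that of H3-C6, 0.43, and the bond order of B3-H3 at the transition state, 0.48, is smaller than that of H4-N4, 0.57. Beside these stand C6-O5 with a bond order of 1.33 at the transition state and B3-N4 with a bond order of 0.93. Measured against the whole path, H3-C6 has made 47% of its change in bond order, and B3-H3 has made 51% of its change in bond order. Likewise, H4-O5 has made 35% of its change in bond order, and H4-N4 has made 33% of its change in bond order. The four forming and breaking bonds have made 42% of their change in bond order on average, with a synchronicity of 0.88 at the transition state. Along the path the bonds change in one stage. As to the place of the saddle point on the path, the blind forecast that the transition state would be early does not hold: the transition state is central.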